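A: Here are the structures, reactant on the left and products on the right: `COC(=O)[C@@:9]12[C@@H](C)[C@H](Cl)[C@@H:5]([CH:3]=[CH:7]1)[O:1][C:6]2=O>>COC(=O)[C:9]1=[CH:7][CH:3]=[CH:5][C@@H](Cl)[C@@H]1C.O=[C:6]=[O:1]`. The forecaster thought at once of the bridge through C6 and O1 leaving as carbon dioxide. It reasoned that C9 and C5 would then join the double bond between C3 and C7 in a conjugated diene.

B: Give the step its name.

A: As drawn, from left to right, this step is a retro-Diels-Alder loss of carbon dioxide from the bicyclic adduct of a 2-pyrone and an alkene.

B: What can be read off the drawing?

A: O1 links C5 to C6, and C6 carries a second oxygen as its carbonyl. C9 is quaternary: it bears the methyl ester group, C6, C7 and the carbon with the methyl group. C5 bears O1, C3 and the carbon with the chlorine. C9-C6 and C5-O1 break. C9-C7 and C3-C5 rise to a double bond, while C7-C3 drops to a single bond. O1-C6 rises to a double bond in the carbon dioxide.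

B: What did the forecaster make of the two breaking bonds?

A: The forecaster reasoned that they would break in the same event, though unequally. It judged the carbon-oxygen bond to be the weaker of the two. It pictured C5 as an allylic position that would become part of the diene. It argued that cleaving C9-C6 would let C9 flatten and bring the ester into conjugation with the new diene.

B: Did the s-cis shape of the methyl ester's carbonyl group, relative to the forming C9-C7 double bond, enter into that?

A: The forecaster reasoned that the s-cis path would leave this conjugation available at the carbon end of the bridge. That should encourage extra stretching of C9-C6. The two extensions should be comparable, with C9-C6 a little longer than C5-O1 at the saddle point.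

B: And the height of the climb?

A: The forecaster argued that the bicyclic skeleton, the conjugated diene bearing the ester and the stability of carbon dioxide should all lower the barrier. It reasoned that breaking two sigma bonds in one event would still cost energy.

B: Where on the path did it put the saddle point?

A: The forecaster reasoned that what was gained and what was lost would roughly balance, and that this should put the transition state midway along the path.

B: Now to the calculation. What motion carries the molecule over the saddle point?

A: The transition state carries a single imaginary frequency of 595i cm-1. C9-C6 makes up 69% of the stretching of the two breaking bonds in the imaginary mode, and C5-O1 makes up 31% of the stretching of the two breaking bonds in the imaginary mode.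

B: Take the carbon-carbon bond.

A: The optimised structures run from C9-C6 measuring 1.54 Å at the reactant end of the path to C9-C6 measuring 1.89 Å at the transition state. The forecast of 2.22 Å for C9-C6 was 0.33 Å too long.

B: And the carbon-oxygen bond?

A: Here the path runs from C5-O1 measuring 1.44 Å at the reactant end of the path to C5-O1 measuring 2.06 Å at the transition state. The forecast of 2.12 Å for C5-O1 was 0.06 Å too long, which counts as a hit.

B: Distances are one measure. What about the electrons?

A: For that part, the bond orders are of Wiberg's kind, in the IAO basis and the charges are IAO charges, at B3LYP-D3(BJ)/def2-SVP. Around the ring, the saddle point shows C9-C7 with a bond order of 1.25 at the transition state, C3-C5 with a bond order of 1.38 and C7-C3 with a bond order of 1.48. In the departing unit stands O1-C6 with a bond order of 1.53.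

B: How far have the two breaking bonds come?

A: The bond order of C9-C6 at the transition state, 0.50, is larger than that of C5-O1, 0.32. C9-C6 stands at 45% of its change in bond order at the transition state, and C5-O1 stands at 65% of its change in bond order. On average the two breaking bonds stand at 55% of their change in bond order. The blind forecast that the transition state would be central holds: this is a central transition state. At the transition state, C5-O1 is further along than C9-C6.

B: What do the two atoms of the bridge carry?

A: In the computed charges, O1 has -0.33 e on O1 at the reactant end of the path and -0.40 e on O1 at the transition state. Its partner C6 has 0.52 e on C6 at the reactant end of the path and 0.54 e on C6 at the transition state.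

B: That leaves the energies. On what footing do they stand?

A: Unless something else is named, an energy here is an electronic energy at ωB97M-V/def2-TZVP on geometries from B3LYP-D3(BJ)/def2-SVP in the gas phase, and a barrier is counted from the minimum at the reactant end of the path.

B: What separates the two ends?

A: Between them lies a reaction energy in electronic energy between the minima at the two ends of the path at ωB97M-V/def2-TZVP//B3LYP-D3(BJ)/def2-SVP in the gas phase that comes to -12.6 kcal/mol.

B: And the climb to the saddle point?

A: The calculation gives a barrier in electronic energy above the minimum at the reactant end of the path at ωB97M-V/def2-TZVP//B3LYP-D3(BJ)/def2-SVP in the gas phase that comes to 38.2 kcal/mol. The blind forecast of 31.0 kcal/mol for the barrier in electronic energy above the minimum at the reactant end of the path at ωB97M-V/def2-TZVP//B3LYP-D3(BJ)/def2-SVP in the gas phase was 7.2 kcal/mol too low.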